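I start with what is drawn: `C[C:3]1=[CH:8][C@@H:5]2[CH2:1][CH2:6][C@H:9]1[C:7](C)=[C:2]2C#N>>C[c:3]1[cH:9][c:7](C)[c:2](C#N)[cH:5][cH:8]1.[CH2:6]=[CH2:1]`. The reacting atoms are the bridgeheads C5 and C9 and the bridge carbons C1 and C6. C1 and C6 carry only hydrogen. C5 has C2 as a neighbour, and C2 bears the cyano group. C9 has C3 and C7 as neighbours, and each of those bears a methyl group. So no substituent stands on a reacting atom itself. The bonds that must break are C5-C1 and C9-C6. C6-C1 rises to a double bond, and that pair leaves as `C=C`. The ring of six carbons remains as `Cc1ccc(C#N)c(C)c1`.

As drawn, from left to right, this step is a retro-Diels-Alder loss of an alkene from a bicyclooctadiene to an arene.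

What should I expect from the structures alone? The forecaster reasoned that forming the arene and opening the cage would drive the step. It thought that trading two carbon-carbon single bonds for new pi bonding would work against that drive. The forecaster argued that these two terms would nearly cancel. The cyano group should nudge the balance a little toward the product. The forecaster concluded that the reaction energy should be mildly negative. For the climb, the forecaster reasoned that bond breaking would run ahead of the ring's stabilisation. It thought that this lag would set the height of the barrier.

Now I need a real height. Here the level is ωB97M-V/def2-TZVP//B3LYP-D3(BJ)/def2-SVP in the gas phase, energies are told in electronic energy and a barrier is measured from the reactant at its lowest located minimum, save where something else is named. The calculation lands on a barrier that comes to 37.7 kcal/mol above the reactant at its lowest located minimum, in electronic energy at ωB97M-V/def2-TZVP//B3LYP-D3(BJ)/def2-SVP in the gas phase. On the height of that climb, the blind forecast of 37.0 kcal/mol for the barrier in electronic energy above the reactant at its lowest located minimum at ωB97M-V/def2-TZVP//B3LYP-D3(BJ)/def2-SVP in the gas phase came out 0.7 kcal/mol too low, which counts as a hit.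

Next, the zero. One molecule stands on the left, so I have no pair of partners to separate. I also write down a barrier that comes to 37.7 kcal/mol above the minimum at the reactant end of the path, in electronic energy at ωB97M-V/def2-TZVP//B3LYP-D3(BJ)/def2-SVP in the gas phase.

Now I keep the structures and change the level. One set of structures, the saddle point and the minima on both sides as optimised at B3LYP-D3(BJ)/def2-SVP, gives a barrier in electronic energy above the reactant at its lowest located minimum in the gas phase of 31.6 kcal/mol at B3LYP-D3(BJ)/def2-SVP, 28.8 kcal/mol at B3LYP-D3(BJ)/def2-TZVP, 38.2 kcal/mol at ωB97X-D/def2-TZVP and 37.7 kcal/mol at ωB97M-V/def2-TZVP. I take the shifts one at a time, starting from the level of the geometries. The same functional comes first. In electronic energy in the gas phase, the change from B3LYP-D3(BJ)/def2-SVP to B3LYP-D3(BJ)/def2-TZVP//B3LYP-D3(BJ)/def2-SVP lowers the barrier, counted from the reactant at its lowest located minimum, by 2.8 kcal/mol. Then I turn to the other functional with a dispersion term in its name. In electronic energy in the gas phase, the change from B3LYP-D3(BJ)/def2-SVP to ωB97X-D/def2-TZVP//B3LYP-D3(BJ)/def2-SVP raises the barrier, counted from the reactant at its lowest located minimum, by 6.6 kcal/mol.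

Last, I ask where the step leads. The path closes with a 3.3 kcal/mol reaction energy between the minima at the two ends of the path, in electronic energy at ωB97M-V/def2-TZVP//B3LYP-D3(BJ)/def2-SVP in the gas phase. The same two minima also show a -0.3 kcal/mol reaction energy between the minima at the two ends of the path, in electronic energy at B3LYP-D3(BJ)/def2-SVP in the gas phase. The separated molecules show a 6.0 kcal/mol reaction energy between the separate, relaxed molecules of the two sides, in electronic energy at ωB97M-V/def2-TZVP//B3LYP-D3(BJ)/def2-SVP in the gas phase. The blind forecast of -9.0 kcal/mol for the reaction energy in electronic energy between the separate, relaxed molecules of the two sides at ωB97M-V/def2-TZVP//B3LYP-D3(BJ)/def2-SVP in the gas phase came out 15.0 kcal/mol too low.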